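How far does the barrier of this step shift between two kinds of calculation, and what should I allow for on a next step like it?

Start with what the drawing of `C=[C:3]([NH:9][C:4]#N)[NH:6]C>>C[NH:6][C:4]#N.C=[C:3]=[NH:9]` puts on the reacting atoms: C3 carries a methylene end and two nitrogens, N6 and N9. This step is classed by the bonds that change in it: a carbon-nitrogen bond forms, two carbon-nitrogen bonds break and a carbon-nitrogen single bond becomes a double bond; the other members are steps that start from one molecule, taken from a public data set and computed anew, that share this pattern. The sorting looks at the changing bonds and at which of them share an atom, at nothing beyond in the molecule; the members hold up to 10 non-hydrogen atoms.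

The reactant is one open-chain molecule. A double bond ties C3 to the methylene end, and its two other bonds go to nitrogen. N6 carries a methyl group and one hydrogen. N9 carries one hydrogen and the cyano group, whose carbon is C4. N6 reaches C4 through C3 and N9, and the two atoms share no bond in the reactant. In the step the cyano group passes from N9 to N6: N9-C4 breaks and N6-C4 forms. In the same step N6-C3 breaks and N9-C3 rises to a double bond. At the saddle point N6, C3, N9 and C4 form a ring of four atoms. Two molecules come out. One is a methylcyanamide, with the new bond from N6 to the cyano group. The other is a ketenimine, in which C3 bears two double bonds, to the methylene end and to N9.

The geometries come from B3LYP-D3(BJ)/def2-SVP; the barriers, electronic energies in the gas phase, count from the minimum at the reactant end of the path. This step's barrier is 64.4 kcal/mol at B3LYP-D3(BJ)/def2-SVP and 61.3 kcal/mol at ωB97M-V/def2-TZVP: it moves by -3.1 kcal/mol. In its class, 162 steps computed alike, the same change comes to +0.1 kcal/mol in the median and to between -2.4 kcal/mol and +4.5 kcal/mol in eight of ten: this step lies under the lower end of that span. The class's median move is small, +0.1 kcal/mol, so it is the allowance that counts; for a next step of this class computed alike, add the class's median to its barrier at B3LYP-D3(BJ)/def2-SVP and allow 4.4 kcal/mol either way for the barrier at ωB97M-V/def2-TZVP: of the steps counted, eight of ten or more bear that out. This step's own two misses: 3.1 kcal/mol with nothing added, 3.2 kcal/mol with the median added (64.5 kcal/mol against 61.3 kcal/mol); the second is within the allowance; on this step the median added makes the miss larger, not smaller; that allowance is the span's longer side from the median: a step can lie beyond the end nearer the median and within the allowance. The 162 steps counted include this step.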